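`n1c([c:1]([O-:7])c(OC)nc1N1C(=O)CCCC1=O)OC.[CH3:2][Br:8]`

O7-C2 forms and C2-Br8 breaks in this step: `n1c([c:1]([O-:7])c(OC)nc1N1C(=O)CCCC1=O)OC.[CH3:2][Br:8]>>n1c([c:1](c(OC)nc1N1C(CCCC1=O)=O)[O:7][CH3:2])OC.[Br-:8]`. I read the atoms. C2 is a methyl carbon with three hydrogens and the bromine. O7 bears the formal negative charge and is bonded to C1, a carbon of a six-membered ring with two ring nitrogens. Both ring neighbours of C1 carry a methoxy group. The ring carbon between the two ring nitrogens carries a nitrogen that belongs to a second six-membered ring and is flanked by two carbonyl carbons.

As drawn, the step is a halide displacement at carbon by an aryloxide.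

I write down what is open. How long are O7-C2 and C2-Br8 in the transition structure? What angle do O7, C2 and Br8 make? How far has each bond changed? Which partner gives up charge? How high does the barrier lie?

Geometry comes now. The calculation has lengths of 2.02 Å for O7-C2 and 2.37 Å for C2-Br8 at the saddle point. Beside those I put C2-Br8 at 1.97 Å at the start of the path and O7-C2 at 1.45 Å at the path's end. For the angle I take O7-C2-Br8 at 177° in the transition state.

Now I turn to how far each bond has changed. Note that GFN2-xTB yielded both the charges and the Wiberg bond orders. The two drawn bonds show a bond order of 0.33 for O7-C2 at the saddle and a bond order of 0.57 for C2-Br8. The neighbouring bond comes in with a bond order of 1.33 for C1-O7.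

Which partner gives electrons? The substrate has given up charge at the transition state, and the bromomethane has taken up charge at the transition state.

One question remains: how high?

Behind geometries and energies stands OrbMol v2 (a neural network potential).

The zero is the complex of the two partners, in gas-phase electronic energy, unless noted.

This step carries an 11.9 kcal/mol barrier. The barrier is that of one initial conformer. The potential approximates ωB97M-V/def2-TZVPD.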